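Notes to self on the rearrangement of `[CH2:5]=[C:8]([O:1][CH2:6]/[CH:7]=[CH:4]/CC)N(C)C` to `C=C[C@@H](CC)CC(=O)N(C)C`, forecast against calculation.

On seeing the structures, the forecaster thought of a sigmatropic shift of the Claisen family running through a six-atom cyclic array. The forecaster reasoned that the thermodynamic push should be strong, since a weak carbon-oxygen single bond would be traded for an amide carbonyl and a carbon-carbon single bond. From that push it expected a transition state lying early on the reaction coordinate. The forecaster argued that the dimethylamino group on C8 would feed electron density toward C5 and would stabilise positive character at C8 as O1 lets go of C6. It expected the bond to oxygen to be clearly stretched at the saddle point while the new carbon-carbon contact should still be long. For the barrier the forecaster reasoned that the amino group should bring it under that of an unactivated aliphatic shift of this kind, and it thought that organising the chair would cost little entropy.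

What the drawings fix, for my own bookkeeping: C5-C4 forms and O1-C6 breaks. C8-O1 rises to a double bond, and C6-C7 rises to a double bond. C5-C8 drops to a single bond, and C7-C4 drops to a single bond. The reacting atoms are C5, C8, O1, C6, C7 and C4; at the transition state they make a ring of six atoms, a chair. C4 carries the ethyl group and becomes the stereocentre of the product.

Now the geometry of the optimised saddle point. It is characterised by a single imaginary frequency of 477i cm-1, and the path has a single stage. Start with the carbon-carbon contact, where the structure has C5-C4 measuring 2.39 Å at the transition state; for reference, the finished bond shows C5-C4 measuring 1.55 Å at the product end of the path. The blind forecast of 2.35 Å for C5-C4 at the transition state was 0.04 Å too short, which counts as a hit. The carbon-oxygen bond starts with O1-C6 measuring 1.44 Å at the reactant end of the path, and at the top of the path the calculation finds O1-C6 measuring 1.87 Å at the transition state. On that distance, the forecast of 1.98 Å for O1-C6 was 0.11 Å too long, which counts as a hit.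

How far along are the bonds electronically? A convention to remember: bond orders are Wiberg bond orders in the IAO basis and charges are IAO charges, at B3LYP-D3(BJ)/def2-SVP. The two bonds that matter carry a C5-C4 bond order of 0.29 at the transition state and an O1-C6 bond order of 0.47. Put as progress, C5-C4 has covered 30% of the way to its product bond order, and O1-C6 has covered 48% of the way to its product bond order. The four bonds that only shift their order are worth noting too: the oxygen side shows a C8-O1 bond order of 1.28 and a C5-C8 bond order of 1.44, the allyl side a C6-C7 bond order of 1.36 and a C7-C4 bond order of 1.53. For the pair as a whole, on average the two forming and breaking bonds stand at 39% of their change in bond order. As to where the saddle point lies on the path, the blind forecast that the transition state would be early holds: this is an early transition state.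

Energies come next, and they need their convention stated: unless something else is named, an energy here is a free energy (harmonic, 1 M) at ωB97M-V/def2-TZVP on geometries from B3LYP-D3(BJ)/def2-SVP in the gas phase, and a barrier is counted from the minimum at the reactant end of the path. The overall change is a reaction energy of -32.2 kcal/mol in free energy (harmonic, 1 M) between the minima at the two ends of the path at ωB97M-V/def2-TZVP//B3LYP-D3(BJ)/def2-SVP in the gas phase. The climb to the chair is a barrier in free energy (harmonic, 1 M) above the minimum at the reactant end of the path at ωB97M-V/def2-TZVP//B3LYP-D3(BJ)/def2-SVP in the gas phase that comes to 24.4 kcal/mol. The blind forecast of 23.0 kcal/mol for the barrier in free energy (harmonic, 1 M) above the minimum at the reactant end of the path at ωB97M-V/def2-TZVP//B3LYP-D3(BJ)/def2-SVP in the gas phase was 1.4 kcal/mol too low, which counts as a hit.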